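The question: for the step `C(c1ccc(NC2=NC([C@H](c3ccccc3)N2)=O)c(OC[CH:5]=[CH2:6])[c:7]1)#N>>c1ccccc1[C@@H]1NC(=NC1=O)Nc1ccc([c:7]2c1OC[C@@H:5]2[CH2:6])C#N`, how long is the forming bond at the transition state, and how large is the barrier?

As drawn, C7 is the ring carbon that carries the unpaired electron. It is flanked by the carbon bearing the cyano group and the carbon bearing the ether oxygen. C5 is the inner alkene carbon, joined to the methylene group on that oxygen, and C6 is the terminal alkene carbon. In kind, the step is a closure of a five-membered ring by an aryl radical at an allyl group. C5-C7 forms and C6-C5 drops to a single bond, and C6 carries the unpaired electron in the product.

The forecaster reasoned that an aryl radical should react readily. It thought the short ether tether could bring C5 close to the radical orbital. The cyano group should make the radical slightly more electrophilic and should lower the barrier a little. The forecaster expected the barrier to include the cost of rotating the allyl group and of closing the ring. The forecaster argued that the step should be strongly exothermic, so the transition state should be early. An aryl radical addition should have a somewhat long forming bond, but it thought the tether would pull the two atoms together.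

Now the forming bond. The computed geometry shows a C5-C7 separation of 2.36 Å at the transition state. The forecast of 2.33 Å for C5-C7 proved 0.03 Å too short. The alkene bond appears as C6-C5 at 1.32 Å in the path's first minimum, then C6-C5 at 1.34 Å at the saddle point. Next come C5-C7 at 1.52 Å at the path's product end and C6-C5 at 1.49 Å in the path's last minimum.

How high is the barrier? Barriers count from the minimum at the start of the path, as gas-phase electronic energy. The origin of both energies and geometries is a neural network potential named OrbMol v2. The step has a barrier of 3.0 kcal/mol. The blind forecast of 5.0 kcal/mol for the barrier came out 2.0 kcal/mol too high. Closing the ring gives a -35.4 kcal/mol reaction energy from one end of the path to the other. The barrier rests on a single starting conformer. The potential was trained to match ωB97M-V in def2-TZVPD.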